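Look at the reaction as drawn, `C/[CH:8]=[N:4]\[C:5](C)=[CH:9]/C>>C[CH:8]1[N:4]=[C:5](C)[CH:9]1C`: a methyl group sits on each of the three reacting carbons. This step is classed by the bonds that change in it: a carbon-carbon bond forms, a carbon-nitrogen single bond becomes a double bond, a carbon-carbon double bond becomes a single bond and a carbon-nitrogen double bond becomes a single bond; the other members are steps that start from one molecule, taken from a public data set and computed anew, that share this pattern. Of a structure only the changing bonds, and which of them have an atom in common, decide on membership; 10 non-hydrogen atoms is the largest member's size.

What is the reactant? It is an open-chain azadiene, with its four reacting atoms in a row: C8, N4, C5, C9. C8 is an end of that row, bearing one hydrogen beside its methyl group and double-bonded to N4. N4 bears neither hydrogen nor substituent, and a single bond joins it to C5. C5 has its methyl group and no hydrogen, and it is double-bonded to C9. C9 is the other end, again with one hydrogen beside its methyl group.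

Which bonds have to change? The two ends of the row are joined: C8-C9 forms, a new carbon-carbon bond. C5-C9 drops to a single bond, C8-N4 drops to a single bond, and C5-N4 rises to a double bond. Which bond breaks? None does: those three only change order. What do you get? The product is an azetine, a four-membered ring whose one double bond runs between N4 and C5, and C8 and C9 are now ring carbons with four single bonds each.

Gas phase, electronic energies, barriers from the minimum at the reactant end of the path; the geometries come from B3LYP-D3(BJ)/def2-SVP. +0.2 kcal/mol: by so much this step's barrier moves from B3LYP/def2-SVP, 48.1 kcal/mol, to B3LYP-D3(BJ)/def2-SVP, 48.3 kcal/mol. The class's own record, 289 steps computed alike: a median move of -0.3 kcal/mol, eight of ten from -0.8 kcal/mol to +0.1 kcal/mol: this step lies over the upper end of that span. A small median move, -0.3 kcal/mol: the allowance is what to mind; the barrier at B3LYP-D3(BJ)/def2-SVP of a next step computed alike is estimated by its barrier at B3LYP/def2-SVP with the class's median added, give or take 0.5 kcal/mol: of the steps counted, eight of ten or more bear that out. If nothing is added, this step's barrier at B3LYP/def2-SVP is 0.2 kcal/mol off the one at B3LYP-D3(BJ)/def2-SVP; once the median is added the distance is 0.5 kcal/mol (the sum: 47.8 kcal/mol): within the allowance; here the barrier at B3LYP/def2-SVP taken as it is lies nearer than the sum; that allowance is the span's longer side from the median: a step can lie beyond the end nearer the median and within the allowance. This step is itself among the 289 steps counted.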